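On seeing `c1ccc(-[c:9]2nc[cH:4][n:3][n:1]2)cc1.Br[C:7]#[CH:5]>>Br[c:7]1[cH:4]cn[c:9](-c2ccccc2)[cH:5]1.[N:3]#[N:1]`, the forecaster thought that the phenyl-bearing ring would supply the low-lying empty orbital and that the bromoalkyne would be the electron-richer of the two. It reasoned that the bromine would push electron density onto the terminal carbon C5. The forecaster judged that two flanking ring nitrogens and the phenyl group would make C9 the most electrophilic carbon of the ring.

Which contact should be the short one at the transition state? The forecaster concluded that C9-C5 should be well advanced. It expected C4-C7 to be still long and only loosely formed.

What should become of the ring bonds that must break? The forecaster assumed that nitrogen loss would come after the transition state of carbon-carbon bond formation. It expected C9-N1 to be only slightly stretched from its length in the ring.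

Where on the way to the pyridine and dinitrogen should the transition state lie? The forecaster concluded that it would be early, with the breaking bonds almost intact and one forming bond far from complete.

How high should the barrier be? The forecaster reasoned that an unactivated alkyne would meet a ring only mildly activated by its phenyl group. It expected poor overlap with a linear alkyne to add to the cost.

Now for the calculation, and first for what kind of step this is. As drawn, from left to right, this step is a Diels-Alder reaction of a triazine or pyridazine with an alkyne in which dinitrogen leaves in the same kinetic step. From the saddle point the path followed at this level leads down to the aromatic ring and N2 and passes the bicyclic adduct's geometry without stopping at a minimum.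

Who brings which atoms? Partner A is `c1ccc(-[c:9]2nc[cH:4][n:3][n:1]2)cc1`, which bears N1, N3, C4 and C9, and partner B is `[CH:5]#[C:7]Br`, which bears C5 and C7. In partner A, the atoms C9, N1, N3 and C4 belong to one six-membered ring, with the phenyl group on C9. In partner B, a triple bond joins C5, which carries hydrogen, to C7, which carries bromine. Two bonds form, C9-C5 and C4-C7, and two break, C9-N1 and N3-C4. N1 and N3 leave as the dinitrogen molecule.

How close have the carbons come at the saddle point? The optimised structure has a C9-C5 distance of 2.23 Å at the transition state. The forecast of 2.05 Å for C9-C5 came out 0.18 Å too short. The other new contact has a C4-C7 distance of 2.12 Å, and C4-C7 at the transition state, 2.12 Å, is shorter than C9-C5, 2.23 Å. The forecast that C9-C5 would be the short contact and C4-C7 the long one does not hold. In the finished ring the calculation has a C9-C5 distance of 1.41 Å at the product end of the path and a C4-C7 distance of 1.39 Å.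

What has happened to the ring bonds that break? The path starts from a C9-N1 distance of 1.34 Å at the reactant end of the path, and the saddle point has a C9-N1 distance of 1.39 Å at the transition state. The forecast of 1.40 Å for C9-N1 came out 0.01 Å too long, which counts as a hit. The other breaking bond goes from an N3-C4 distance of 1.33 Å at the reactant end of the path to an N3-C4 distance of 1.38 Å at the transition state, and C9-N1 at the transition state, 1.39 Å, and N3-C4, 1.38 Å, are about the same.

Which motions make up the saddle point's reaction mode? The structure has a single imaginary frequency of 514i cm-1. C4-C7 makes up 62% of the stretching of the four forming and breaking bonds in the imaginary mode, and C9-C5 makes up 34% of the stretching of the four forming and breaking bonds in the imaginary mode. C9-N1 makes up 1% of the stretching of the four forming and breaking bonds in the imaginary mode, and N3-C4 makes up 2% of the stretching of the four forming and breaking bonds in the imaginary mode.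

How far have the bonds come in electronic terms? For this question, the bond orders are of Wiberg's kind, in the IAO basis and the charges are IAO charges, at B3LYP-D3(BJ)/def2-SVP. The new contacts show a C9-C5 bond order of 0.31 at the transition state and a C4-C7 bond order of 0.37. The ring bonds that break show a C9-N1 bond order of 1.19 and an N3-C4 bond order of 1.24. The bond between the leaving nitrogens and the alkyne bond show an N1-N3 bond order of 1.64 and a C5-C7 bond order of 2.43. C9-C5 has covered 23% of the way to its product bond order, and C4-C7 has covered 27% of the way to its product bond order. C4-C7 and C9-C5 are about equally far along at the transition state. C9-N1 has covered 15% of the way to its product bond order at the transition state, and N3-C4 has covered 16% of the way to its product bond order. At the transition state, N3-C4 and C9-N1 are about equally far along. The four forming and breaking bonds have made 20% of their change in bond order on average at the transition state. The blind forecast that the transition state would be early holds: this is an early transition state.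

What does the step release from start to finish? Before any energy comes in, the convention: energies are given in free energy (low modes after Grimme, 1 atm) at ωB97M-V/def2-TZVP//B3LYP-D3(BJ)/def2-SVP in the gas phase, unless something else is named, and a barrier is counted from the complex of the two partners. Over the whole step the calculation has a reaction energy of -104.5 kcal/mol in free energy (low modes after Grimme, 1 atm) between the minima at the two ends of the path at ωB97M-V/def2-TZVP//B3LYP-D3(BJ)/def2-SVP in the gas phase.

What does it cost to bring the two molecules into their saddle-point shapes? The electronic distortion energy of partner A at B3LYP-D3(BJ)/def2-SVP in the gas phase, 20.1 kcal/mol, is larger than that of partner B, 14.6 kcal/mol. Against these costs stands an electronic interaction energy of -13.9 kcal/mol between the two distorted partners at the transition state at B3LYP-D3(BJ)/def2-SVP in the gas phase.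

How high, finally, is the climb from the complex? With the saddle point and the minima on both sides kept as optimised at B3LYP-D3(BJ)/def2-SVP, the barrier in free energy (low modes after Grimme, 1 atm) above the complex of the two partners in the gas phase comes to 28.1 kcal/mol at B3LYP-D3(BJ)/def2-SVP, 29.8 kcal/mol at B3LYP/6-31G(d), 28.2 kcal/mol at M06-2X/6-31G(d), 24.9 kcal/mol at PBE0-D3(BJ)/def2-SVP and 30.0 kcal/mol at ωB97M-V/def2-TZVP. The blind forecast of 27.0 kcal/mol for the barrier in free energy (low modes after Grimme, 1 atm) above the complex of the two partners at ωB97M-V/def2-TZVP//B3LYP-D3(BJ)/def2-SVP in the gas phase came out 3.0 kcal/mol too low.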